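`CC[C@@H:3](c1ccncc1)[C:8](=O)[CH:4]=[N+:5]=[N-:1]`

C3-C4 has to form, C3-C8 has to break and C4-N5 has to break in this reaction: `CC[C@@H:3](c1ccncc1)[C:8](=O)[CH:4]=[N+:5]=[N-:1]>>CC[C@@H:3](c1ccncc1)[CH:4]=[C:8]=O.[N:5]#[N:1]`. As drawn, from left to right, this step is a Wolff rearrangement.

The reactant, `CC[C@H:3]([C:8](=O)[CH:4]=[N+:5]=[N-:1])c1ccncc1`, is a diazo ketone. Its carbonyl carbon, C8, bears the oxygen and has two carbon neighbours, C3 and C4. C3 is a stereocentre: it carries one hydrogen, an ethyl group, C8 and a pyridine ring, joined through the ring carbon opposite the ring nitrogen. C4 carries one hydrogen, C8 and the diazo unit, in which C4 is double-bonded to N5 and N5 is double-bonded to N1. N5 is drawn with a formal positive charge and N1 with a formal negative charge. Read along the chain, the reacting atoms run C3, C8, C4, N5, N1, and C3 and C4 share C8 as a neighbour without being bonded to each other.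

One bond forms in this step and two break. C3-C4 is the new bond, C3-C8 breaks and C4-N5 breaks. C8-C4, a single bond in the reactant, rises to a double bond, and N5-N1, drawn double in the reactant, is drawn triple in the product.

One molecule gives two. The organic product, `CC[C@H:3]([CH:4]=[C:8]=O)c1ccncc1`, is a ketene, with C4 now bearing C3 and double-bonded to C8, and with C8 bearing only C4 and the oxygen. The drawn configuration at C3 is kept, with C4 in the place of C8. The second product, `[N:5]#[N:1]`, is molecular nitrogen, made up of N5 and N1. The ethyl group and the pyridine ring are drawn unchanged on both sides.

In this class one molecule passes through the saddle point; level, geometries and harmonic frequencies: B3LYP-D3(BJ)/def2-SVP; an ideal gas, 298.15 K, 1 atm; barriers count from the reactant at its lowest located minimum. Added here are the changes in zero-point energy and thermal enthalpy and the entropy term, which is minus the temperature times the change in entropy. In electronic energy 43.5 kcal/mol, in free energy 37.9 kcal/mol: this reaction's correction comes to -5.6 kcal/mol. By itself the entropy term is -2.6 kcal/mol: on one molecule's way to the saddle point, translation and nearly all rotation stay as they were. In the 104 reactions counted for this class the median correction is -4.9 kcal/mol, four in five from -5.6 kcal/mol to -3.6 kcal/mol; here it lies at the lower end of that range. Among these reactions a correction of -4.9 kcal/mol brought the electronic barrier to the one in free energy, within a margin of 1.3 kcal/mol, in at least four cases in five. Here: 38.6 kcal/mol with the median correction, 37.9 kcal/mol by the calculation: 0.7 kcal/mol apart, inside the margin. On the same geometries the more reliable ωB97M-V/def2-TZVP gives this step an electronic barrier of 32.6 kcal/mol.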